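For the step `CC(=O)N(C)[C:4](=[CH2:7])[CH2:8][S@@:9](C)=[O:2]>>CC(=O)N(C)[C:4]([CH2:7][O:2][S:9]C)=[CH2:8]`, which bonds change between the labelled atoms, and what barrier do two kinds of calculation give it on one set of geometries? As drawn, from left to right, this step is a [2,3]-sigmatropic rearrangement of an allylic sulfoxide or selenoxide (the Mislow-Evans type).

C7-O2 has to form and C8-S9 has to break. Three other bonds between the reacting atoms change their order as drawn: C4-C8 rises to a double bond, C7-C4 drops to a single bond, and S9-O2 drops to a single bond.

The reactant is one open-chain molecule with no ring. Its central carbon C4 bears three groups: the methylene end C7, joined by a double bond; the methylene group C8, joined by a single bond; and the nitrogen of an amide. That nitrogen carries a methyl group and an acetyl group, and the amide keeps all of its own bonds on both sides of the arrow. C7 bears two hydrogens, and C8 bears two hydrogens and S9. S9 carries a methyl group and the oxygen O2, drawn doubly bonded to it, and it is the one stereocentre of the reactant, with its configuration drawn. At the saddle point the reacting atoms C7, C4, C8, S9 and O2 form a ring of five atoms.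

In the product, the new bond C7-O2 makes O2 the link between C7 and S9, and S9 bears O2 and its methyl group, with the stereocentre gone. C8 is now the methylene end of the new double bond on C4, which keeps the amide nitrogen.

Geometries from B3LYP-D3(BJ)/def2-SVP; on them electronic energies in the gas phase, barriers from the reactant at its lowest located minimum. This step's barrier is 15.0 kcal/mol at B3LYP/def2-SVP and 14.9 kcal/mol at B3LYP-D3(BJ)/def2-SVP: it moves by -0.1 kcal/mol. That move has a median of -0.8 kcal/mol in its class (63 steps computed alike) and runs from -1.4 kcal/mol to 0.0 kcal/mol in eight of ten: this step lies inside that span. Add the class's median to a barrier at B3LYP/def2-SVP: in eight of ten or more of these steps the sum lay within 0.8 kcal/mol of the barrier at B3LYP-D3(BJ)/def2-SVP; on a next step of the class allow for as much. On this step itself 15.0 kcal/mol with the median added gives 14.2 kcal/mol, 0.7 kcal/mol from the 14.9 kcal/mol at B3LYP-D3(BJ)/def2-SVP: within that allowance; without the median added the miss is 0.1 kcal/mol; this step is itself among the 63 steps counted. B3LYP-D3(BJ)/def2-SVP puts this step's barrier too low: on the same geometries ωB97M-V/def2-TZVP gives 26.9 kcal/mol.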